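Question: for the step `O[CH:8]=[O:7].C[CH2:4]N/[CH:5]=[CH:6]/O>>C[CH:4]1N[CH:5]1[CH:6](O)[CH:8](O)[OH:7]`, which bonds change, how high is the barrier, and in what order do the bonds move?

C8 carries a hydroxyl group and a double bond to O7. C6 carries a hydroxyl group and a double bond to C5. C5 is bonded to a nitrogen, and that nitrogen is bonded to C4, which bears a methyl group and H4. Comparing the two sides of the reaction, C8-C6, C5-C4 and O7-H4 form and C4-H4 breaks, while C8-O7 and C6-C5 drop to single bonds. The product carries a three-membered ring of C4, the nitrogen and C5. At the transition state the reacting atoms form a ring of six atoms.

From the structures one would expect C6 to attack C8, with O7 then reaching for H4. The forecaster reasoned that the barrier would be raised by a weak base pulling H4 off an ordinary alkyl carbon. It reasoned that the new three-membered ring would add to that price. The forecaster argued that the step should be uphill overall, so the transition state should sit late. It expected C4-H4 to stretch before O7-H4 had really formed, since H4 should leave as C4 turned positive. The forecaster reasoned that C4 could close onto C5 only once H4 had gone, so the path should run in two stages: formation of C8-C6 with the hydrogen transfer, then closure of the ring.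

What follows is electronic energy at B3LYP-D3(BJ)/def2-SVP in the gas phase wherever nothing else is named, with each barrier counted from the complex of the two partners. For the bonds, the bond orders are of Wiberg's kind, in the IAO basis. Look at C8-C6 and C4-H4: 1% into the stretch of the path in which the bonds change, the electronic energy at B3LYP-D3(BJ)/def2-SVP in the gas phase stands at 49.3 kcal/mol above the complex of the two partners; C5-C4 is 2.25 Å long (bond order 0.02), O7-H4 is 2.17 Å long (0.01), C8-C6 is 2.16 Å long (0.18), C4-H4 is 1.10 Å long (0.93).

Where does the transition state lie? The transition state lies at 63% of the stretch of the path in which the bonds change. The blind forecast that the transition state would be late does not hold: judged by how far the bond changes have come, the transition state is central.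

The climb to the transition state comes to an 80.8 kcal/mol barrier in electronic energy above the complex of the two partners at B3LYP-D3(BJ)/def2-SVP in the gas phase. Next to it stands a 76.3 kcal/mol barrier in electronic energy above the complex of the two partners at ωB97M-V/def2-TZVP//B3LYP-D3(BJ)/def2-SVP in the gas phase. On the height of the climb, the blind forecast of 54.0 kcal/mol for the barrier in electronic energy above the complex of the two partners at B3LYP-D3(BJ)/def2-SVP in the gas phase came out 26.8 kcal/mol too low.

Do the bonds change together or one after the other? Along the path C5-C4 lags behind C8-C6, and along the path C4-H4 lags behind C8-C6. Along the path C8-C6 changes before O7-H4. Along the path C5-C4 and C4-H4 change together. The blind forecast that C4-H4 would change before O7-H4 along the path does not hold: along the path C4-H4 and O7-H4 change together. For the shape of the path, the forecast that the path would run in two stages does not hold: along the path the bonds change in one stage.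

Turn to C5-C4 and C4-H4 once more: 99% into the stretch of the path in which the bonds change, the electronic energy at B3LYP-D3(BJ)/def2-SVP in the gas phase stands at 45.3 kcal/mol above the complex of the two partners; C5-C4 is 1.61 Å long (bond order 0.90), O7-H4 is 0.97 Å long (0.78), C8-C6 is 1.53 Å long (0.95), C4-H4 is 1.89 Å long (0.05). At 99% of that stretch the path is not yet at its end: the energy there lies 16.1 kcal/mol above the minimum at the product end of the path. The step carries a reaction energy of 29.2 kcal/mol in electronic energy between the minima at the two ends of the path at B3LYP-D3(BJ)/def2-SVP in the gas phase. B3LYP-D3(BJ)/def2-SVP puts this step's reaction energy too high: on the same geometries ωB97M-V/def2-TZVP gives +20.9 kcal/mol.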